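This case is best followed from the reactant end of the path, where the open-chain molecule `C/N=C(/N=[N+]=[N-])c1ccc(C(F)F)cc1` stands, and the aim here is limited: to trace one step along its computed path, starting from the structures. The step is drawn as `C/[N:9]=[C:8](\c1ccc(C(F)F)cc1)[N:5]=[N+:1]=[N-:6]>>C[n:9]1[c:8](-c2ccc(C(F)F)cc2)[n:5][n:1][n:6]1`. The step drawn here, read from left to right, is an azide-tetrazole ring closure.

In the reactant, C8 carries three groups: a para-substituted aryl ring with its difluoromethyl group, a double bond to N9, and a single bond to N5. N9 also bears the methyl group. From N5 the azide group runs on through N1 to N6, with the formal positive charge on N1 and the formal negative charge on N6. The product `C[n:9]1[n:6][n:1][n:5][c:8]1-c1ccc(C(F)F)cc1` carries a five-membered ring of four nitrogen atoms and one carbon atom. The aryl ring stands on C8 at both ends of the reaction, and the methyl group stands on N9 at both ends.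

Setting the two structures side by side, one new bond is needed: N9-N6 forms, and it joins the methyl-bearing nitrogen to the terminal nitrogen of the azide chain. No bond is drawn as breaking. By bond order is meant the Wiberg bond order in the IAO basis, by charge the IAO charge. In these terms the calculation has three further bonds taking part: C8-N5 goes up in bond order, while N9-C8 and N1-N6 go down in bond order.

Several questions stay open. How high is the barrier to closing this ring? Where along the stretch of bond change does its transition state lie? Does the path pass through one stage or through several? And how does the energy of the product end stand against that of the reactant end?

For all that comes next, the level is B3LYP-D3(BJ)/def2-SVP in the gas phase and the energies are given in electronic energy, unless something else is named; a barrier is counted from the minimum at the reactant end of the path. The distance to watch is N9-N6, between the two atoms that the new bond must join. 1% into the stretch of the path in which the bonds change, the electronic energy at B3LYP-D3(BJ)/def2-SVP in the gas phase stands at 9.9 kcal/mol above the minimum at the reactant end of the path; N9-N6 is 2.52 Å long (bond order 0.12).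

The next matter is the summit of the path. The climb comes out as a 13.1 kcal/mol barrier in electronic energy above the minimum at the reactant end of the path at B3LYP-D3(BJ)/def2-SVP in the gas phase, beside a 13.8 kcal/mol barrier in electronic energy above the minimum at the reactant end of the path at ωB97M-V/def2-TZVP//B3LYP-D3(BJ)/def2-SVP in the gas phase. As for its place, the transition state lies at 32% of the stretch of the path in which the bonds change. Judged by how far the bond changes have come, the transition state is early. As for the overall course, the path runs in one stage.

Where on the stretch does the new bond reach the midpoint of its change? N9-N6 reaches half of its change at 59% of the stretch of the path in which the bonds change.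

The next place to examine is the ring as it closes, with attention once more on the contact between N9 and N6. 73% into the stretch of the path in which the bonds change, the electronic energy at B3LYP-D3(BJ)/def2-SVP in the gas phase stands at 3.2 kcal/mol above the minimum at the reactant end of the path; N9-N6 is 1.72 Å long (bond order 0.82). The point at 73% of that stretch is not the path's end: its energy stands 21.2 kcal/mol above the minimum at the product end of the path. The step has a reaction energy in electronic energy between the minima at the two ends of the path at B3LYP-D3(BJ)/def2-SVP in the gas phase that comes to -18.0 kcal/mol.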